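`[H]/N=[CH:1]\[O:6][CH:7](CC)[C:5](N)=O`

The question is which bonds change in this step, and what margin its barrier gives for a further step of its class. Read from the drawing, C1 carries one hydrogen and a double bond to an imine nitrogen that bears a hydrogen; O6 links C1 to C7; C7 carries one hydrogen and an ethyl group; and C5, bonded to C7, is the carbon of a primary amide group: `[H]/N=[CH:1]\[O:6][CH:7](CC)[C:5](N)=O>>[H]/N=[CH:1]/[C:5](N)=O.CC[CH:7]=[O:6]`. The steps of one class all share one pattern of changing bonds between the same elements; in this step a carbon-carbon bond forms, a carbon-carbon bond breaks, a carbon-oxygen bond breaks and a carbon-oxygen single bond becomes a double bond; the members are steps that start from one molecule, taken from two public data sets and computed anew. For the class it counts which bonds change and which of them share an atom, nothing else in the molecule; no member has more than 10 non-hydrogen atoms. The reactant `[H]/N=[CH:1]\[O:6][CH:7](CC)[C:5](N)=O` is an open chain in which O6 and C7 stand between C1 and C5, and C1 and C5 share no bond. In the same step the bond C1-C5 forms, the bond C7-C5 breaks and the bond O6-C1 breaks, while C7-O6 rises to a double bond. At the saddle point the reacting atoms C1, O6, C7 and C5 form a ring of four atoms. The one molecule ends as two. The first product, `[H]/N=[CH:1]/[C:5](N)=O`, is an imine whose new bond C1-C5 gives C1 the amide carbon as its substituent in place of O6. The second product, `CC[CH:7]=[O:6]`, is propanal: its C7 is an aldehyde carbon with a new double bond to O6. One level throughout, B3LYP-D3(BJ)/def2-SVP, geometries and harmonic frequencies included; 298.15 K, an ideal gas at 1 atm; in this class one molecule passes through the saddle point; each barrier is taken from the minimum at the reactant end of the path. To reach a free energy of activation the electronic barrier is corrected for zero-point energy, for thermal enthalpy and, through minus the temperature times its change, for entropy. The electronic barrier of this step, 83.9 kcal/mol, becomes 80.8 kcal/mol in free energy: the correction amounts to -3.1 kcal/mol. -2.6 kcal/mol is the median correction over 101 of the class's steps, and -4.7 kcal/mol to -1.3 kcal/mol holds four in five of them; the step told here lies inside that range. With 2.6 kcal/mol taken off, the electronic barrier met the barrier in free energy within 2.1 kcal/mol in at least four of five counted steps; the same serves for a further step of the class. Here: 81.3 kcal/mol with the median correction, 80.8 kcal/mol by the calculation: 0.5 kcal/mol apart, inside the margin.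

How often such an estimate holds was counted on some computed cases of the class; for further cases it may hold less often.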